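The nitrile oxide `[O-:9][N+:3]#[C:2]C(F)(F)F` carries a trifluoromethyl group on its carbon, C2. This carbon is triply bonded to N3, and N3 in turn bears O9. As drawn, N3 has a formal positive charge and O9 a formal negative charge. The partner `C[C:6](=[O:1])c1ncco1` is a ketone: its carbonyl carbon C6 is doubly bonded to O1 and bears a methyl group and an oxazole ring. The oxazole ring is attached through its carbon between the ring nitrogen and the ring oxygen. This ring has five atoms: one nitrogen, one oxygen and three carbons. The reaction as drawn is `FC(F)(F)[C:2]#[N+:3][O-:9].C[C:6](c1ncco1)=[O:1]>>C[C@:6]1(c2ncco2)[O:9][N:3]=[C:2](C(F)(F)F)[O:1]1`.

The step drawn here, read from left to right, is a 1,3-dipolar cycloaddition of a nitrile oxide to a carbonyl group.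

Two bonds form, C2-O1 and O9-C6. The carbon of the nitrile oxide is joined to the carbonyl oxygen, and the oxygen of the nitrile oxide is joined to the carbonyl carbon. C2-N3 drops from a triple to a double bond, and O1-C6 drops to a single bond. The methyl group, the trifluoromethyl group and the oxazole ring hold none of the bonds that change. At the saddle point, O1, C2, N3, O9 and C6 make up a ring of five reacting atoms. The product contains a new five-membered ring with two oxygens, both bound to C6. C6 now bears four different groups, O1, O9, the methyl group and the oxazole ring, and is drawn as one configuration. C2 bears the trifluoromethyl group and O1 and is doubly bonded to N3, and N3 and O9 carry no formal charge.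

B3LYP-D3(BJ)/def2-SVP for energies, geometries and harmonic frequencies alike, ideal gases at 298.15 K and 1 atm each; in this class two molecules meet at the saddle point, and barriers count from the separated molecules. Added here are the changes in zero-point energy and thermal enthalpy and the entropy term, which is minus the temperature times the change in entropy. A correction of +13.9 kcal/mol leads from 10.9 kcal/mol in electronic energy to 24.8 kcal/mol in free energy. The entropy term alone comes to +13.9 kcal/mol: at the saddle point two molecules move as one unit, and free motion has turned into vibration. 47 reactions counted for the class: a median correction of +13.7 kcal/mol, four in five between +12.7 kcal/mol and +14.8 kcal/mol; here it lies inside that range. A margin of 1.1 kcal/mol around the electronic barrier plus 13.7 kcal/mol took in at least four in five of these reactions: keep it for a further reaction. Here: 24.6 kcal/mol by the sum, 24.8 kcal/mol by the calculation: 0.2 kcal/mol apart, inside the margin.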